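In `C=C/[CH:4]=[N+:9](/C)[O-:7].CCO[C:5](C)=[CH2:6]>>C=C[C@@H:4]1[N:9](C)[O:7][CH2:6][C@:5]1(C)OCC`, C4 carries a vinyl group and stands double-bonded to N9. N9 bears a methyl group and O7, with a formal plus charge on N9 and a formal minus charge on O7. In the other partner, C5 carries a methyl group and an ethoxy group, and C6 is a methylene end. The step drawn here, read from left to right, is a 1,3-dipolar cycloaddition of a nitrone to an alkene. Two bonds form, C4-C5 and O7-C6, and they close a ring of five atoms: C4, C5, C6, O7 and N9. In the same step C4-N9 and C5-C6 each drop to a single bond.

The forecaster reasoned that the ethoxy group would raise the reactive orbital of the alkene. It thought the vinyl group would ease the demand on the nitrone side. That vinyl group should also stabilise the nitrone slightly, and that conjugation would have to be partly given up. The forecaster expected the fully substituted carbon at C5 to add cost at the transition state. From these points one would expect a fairly easy climb. Trading two pi bonds for two new single bonds should make the reaction clearly downhill. The forecaster thought the new fully substituted centre and the weak oxygen-nitrogen link would temper that gain.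

To put figures on the step, energies are given in electronic energy at ωB97M-V/def2-TZVP//B3LYP-D3(BJ)/def2-SVP in the gas phase and a barrier is counted from the separated molecules, unless something else is named. The calculation places the saddle point at a barrier of 26.1 kcal/mol at ωB97M-V/def2-TZVP//B3LYP-D3(BJ)/def2-SVP in the gas phase, in electronic energy, above the separated molecules. On the height of this climb, the blind forecast of 16.0 kcal/mol for the barrier in electronic energy above the separated molecules at ωB97M-V/def2-TZVP//B3LYP-D3(BJ)/def2-SVP in the gas phase proved 10.1 kcal/mol too low.

Zero-point energy is the energy of vibration that every molecule keeps in its lowest vibrational state. That correction brings the saddle point to a barrier of 27.2 kcal/mol at ωB97M-V/def2-TZVP//B3LYP-D3(BJ)/def2-SVP in the gas phase, in electronic energy with zero-point energy, above the separated molecules. Next comes a barrier of 26.5 kcal/mol at ωB97M-V/def2-TZVP//B3LYP-D3(BJ)/def2-SVP in the gas phase, in enthalpy, above the separated molecules. The following entry on the ladder is a barrier of 41.1 kcal/mol at ωB97M-V/def2-TZVP//B3LYP-D3(BJ)/def2-SVP in the gas phase, in free energy (harmonic, 1 atm), above the separated molecules. A separate treatment of the soft vibrations leads to a barrier of 41.5 kcal/mol at ωB97M-V/def2-TZVP//B3LYP-D3(BJ)/def2-SVP in the gas phase, in free energy (low modes after Grimme, 1 atm), above the separated molecules. Changing the standard state leads to a barrier of 39.2 kcal/mol at ωB97M-V/def2-TZVP//B3LYP-D3(BJ)/def2-SVP in the gas phase, in free energy (harmonic, 1 M), above the separated molecules. Applied to the treatment of the soft vibrations, the same change leads to a barrier of 39.6 kcal/mol at ωB97M-V/def2-TZVP//B3LYP-D3(BJ)/def2-SVP in the gas phase, in free energy (low modes after Grimme, 1 M), above the separated molecules.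

From a second starting point the computed climb to the same saddle point is a barrier of 32.1 kcal/mol at ωB97M-V/def2-TZVP//B3LYP-D3(BJ)/def2-SVP in the gas phase, in electronic energy, above the complex of the two partners. The corresponding free-energy count stands at a barrier of 37.1 kcal/mol at ωB97M-V/def2-TZVP//B3LYP-D3(BJ)/def2-SVP in the gas phase, in free energy (harmonic, 1 atm), above the complex of the two partners. Its counterpart for the soft vibrations stands at a barrier of 35.0 kcal/mol at ωB97M-V/def2-TZVP//B3LYP-D3(BJ)/def2-SVP in the gas phase, in free energy (low modes after Grimme, 1 atm), above the complex of the two partners.

The reaction has a reaction energy of -22.7 kcal/mol at ωB97M-V/def2-TZVP//B3LYP-D3(BJ)/def2-SVP in the gas phase, in electronic energy, between the separate, relaxed molecules of the two sides. The blind forecast of -26.0 kcal/mol for the reaction energy in electronic energy between the separate, relaxed molecules of the two sides at ωB97M-V/def2-TZVP//B3LYP-D3(BJ)/def2-SVP in the gas phase proved 3.3 kcal/mol too low. The path has a reaction energy of -15.6 kcal/mol at ωB97M-V/def2-TZVP//B3LYP-D3(BJ)/def2-SVP in the gas phase, in electronic energy, between the minima at the two ends of the path. The same path shows a reaction energy of -7.0 kcal/mol at B3LYP-D3(BJ)/def2-SVP in the gas phase, in electronic energy, between the minima at the two ends of the path.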